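`c1ccc(/[CH:8]=[CH:7]\[CH2:1][N:2]=[N+:6]=[N-:9])cc1>>c1ccc([C@H:8]([N:9]=[N+:6]=[N-:2])[CH:7]=[CH2:1])cc1`

`CCOC(=O)/[CH:8]=[CH:7]\[CH2:1][N:2]=[N+:6]=[N-:9]>>CCOC(=O)[C@@H:8]([CH:7]=[CH2:1])[N:9]=[N+:6]=[N-:2]`

One class holds both reactions shown: taken from left to right as drawn, either one is a [3,3]-sigmatropic shift of an allylic azide (Winstein rearrangement).

A single group separates the two structures: the phenyl member carries a phenyl group where the ethoxycarbonyl member carries an ethoxycarbonyl group, and each group is attached at C8. On the left-hand side of each reaction stands an azide whose chain N2, N6, N9 is bonded through N2 to the methylene carbon C1; C1 is bonded to C7, and C7 is joined to C8 by a cis double bond. On the right-hand side stands an isomeric azide: the chain is bonded through N9 to C8, and C8 carries one hydrogen, the varied group and a vinyl group made up of C7 and the methylene end C1. In both members the right-hand side has the bond N9-C8, which the left-hand side lacks, and the bond N2-C1 is gone. C1-C7 rises to a double bond, and C7-C8 drops to a single bond. N2, bonded to carbon on the left, is the free end of the azide on the right. The varied group sits directly on C8 on both sides, an atom whose bonds change; on the right-hand side it shares that carbon with N9.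

Which member has the lower, that is the more negative, reaction energy is said only for differences above 1.0 kcal/mol; neither the kind of energy nor the level changes: each number is an electronic reaction energy at B3LYP-D3(BJ)/def2-SVP; a reaction energy is, for both members, the difference between the reactant and the product, each at its lowest located minimum, left-hand side subtracted from right-hand side; reactants and products keep their gas-phase structures, and the solvent model is applied to these in a single-point calculation.

In the gas phase the reaction energy of the phenyl member is 1.9 kcal/mol and that of the ethoxycarbonyl member 4.7 kcal/mol, so that the phenyl member lies 2.8 kcal/mol lower.

For the reaction energy in a conductor-like polarizable continuum model of acetonitrile the calculation returns 2.0 kcal/mol for the phenyl member and 4.1 kcal/mol for the ethoxycarbonyl member; the difference comes to 2.1 kcal/mol, and the lower value belongs to the phenyl member.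

The ethoxycarbonyl member's reaction energy less the phenyl member's equals the energy of an exchange on paper, in which the ethoxycarbonyl member's reaction runs forwards and the phenyl member's backwards.

As the medium changes, the phenyl member's reaction energy shifts by +0.1 kcal/mol, the ethoxycarbonyl member's by -0.6 kcal/mol; the difference was +2.8 kcal/mol and becomes +2.1 kcal/mol: a change of 0.7 kcal/mol.

In this class, where 71 pairs of 50 reactions are counted, by size, reaction energies shift by 0.6 kcal/mol in the median and differences change by 0.6 kcal/mol; eight in ten differences change by no more than 1.5 kcal/mol; a lower member can be named in the gas phase in 51 pairs: in the conductor-like model of acetonitrile the same member is lower in 49, the other in none, and the call is too close in 2; this pair was itself counted.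

Looking ahead to the next pair of this class, no correction is applied: the difference in the gas phase is taken over in the conductor-like model of acetonitrile, and eight times out of ten that misses by 1.5 kcal/mol or less; in 49 of the 51 ranked pairs the lower member stays the same; for a single reaction energy the median shift, 0.6 kcal/mol, is not above the 0.6 kcal/mol by which a difference changes; the counts compare one setting with the other and give no verdict on the continuum model.

This pair: a change of 0.7 kcal/mol in the difference, within the 1.5 kcal/mol that covers eight pairs in ten; the phenyl member stays the lower member, in the gas phase and in the conductor-like model of acetonitrile.

How often such an estimate holds was counted on some computed cases of the class; for further cases it may hold less often.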